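`O1[C:6](SCC)[CH:4]=[CH:2][C@H]([C@@H]1[C@H](O)[C@H](O)CO)NC(=O)C.O=C([CH:9]=[CH2:5])OC`

The forecaster thought of the radical centre at C6 on seeing these structures: `O1[C:6](SCC)[CH:4]=[CH:2][C@H]([C@@H]1[C@H](O)[C@H](O)CO)NC(=O)C.O=C([CH:9]=[CH2:5])OC>>[C@H]([C@@H](O)[C@H]1[C@@H]([CH:2]=[CH:4][C@@:6](SCC)(O1)[CH2:5][CH:9]C(OC)=O)NC(=O)C)(CO)O`.

The step is an addition of a carbon radical to an alkene that bears an acceptor group.

Which atoms are involved? In the substrate, C6 carries a sulfur with its ethyl group and the ring oxygen, and it is joined to C4, which has a double bond to C2. In the methyl acrylate, C5 is the terminal carbon and C9 carries the ester group. The bond that forms is C6-C5, and the product has its radical centre on C9.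

How reactive should the radical at C6 be? The forecaster judged it to be unusually stabilized by the ring oxygen, by the sulfur and by allylic delocalization through C4-C2. It reasoned that such a radical should be electron-rich and nucleophilic, so polar matching with the acrylate should help.

What should that mean for the barrier? The forecaster argued that addition must give up all of this delocalization. It expected a barrier above that of simple alkyl radicals. It pictured the two partners as loosely held by weak contacts between the ester group and the hydroxyl or amide groups. It reasoned that tightening or reorganizing those contacts should add a further amount to the free energy of activation.

How long should the forming bond be at the transition state? The forecaster expected a long bond there. It reasoned that the stabilization of the radical should shorten this bond, and it thought that the polar assistance should lengthen it again.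

Now the calculation, and the height of the barrier. For all that comes here, the scale is gas-phase free energy (low modes after Grimme, 1 atm and 298 K), from the partners' complex. The origin of structures and energies is OrbMol v2, a neural network potential.

The step comes with a barrier of 18.7 kcal/mol; the blind guess of 13.0 kcal/mol for the barrier lay 5.7 kcal/mol too low. Next comes a 3.3 kcal/mol reaction energy, between the two end minima. The start is one located arrangement of the partners, in one conformer, which need not be the lowest.

What do the bonds around the reacting carbons look like? In the alkene of the methyl acrylate the computation yields C5-C9 at 1.32 Å at the path's reactant end, C5-C9 at 1.37 Å at the saddle point and C5-C9 at 1.48 Å at the path's product end. The ring bond at the radical carbon shows a C6-C4 separation of 1.39 Å in the path's first minimum, C6-C4 at 1.46 Å at the saddle and C6-C4 at 1.50 Å at the product end. Its neighbour in the ring has a C4-C2 distance of 1.37 Å at the path's start, C4-C2 at 1.33 Å at the saddle and C4-C2 at 1.32 Å at the path's product end.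

What about the new bond itself? The optimised structure of the product has a C6-C5 distance of 1.56 Å at the end of the path. The remaining length is C6-C5 at 2.13 Å at the transition state; the forecast of 2.24 Å for C6-C5 turned out 0.11 Å too long. The potential imitates ωB97M-V/def2-TZVPD. The drawing leaves out a hydrogen bond from a hydroxyl hydrogen of the substrate to a carbonyl oxygen of the methyl acrylate, present at the start.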